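In `C[C:2](C)([NH2:8])[C@H:3](N)[CH:6]=O>>C[C:2](C)=[CH:3]N.O=[CH:6][NH2:8]`, N8-C6 has to form, and C3-C6 and C2-N8 have to break. In this step, as in every member of its class, a carbon-nitrogen bond forms, a carbon-carbon bond breaks, a carbon-nitrogen bond breaks and a carbon-carbon single bond becomes a double bond; the members are steps that start from one molecule, all from two public data sets and recomputed here. Of a structure only the changing bonds, and which of them have an atom in common, decide on membership; 10 non-hydrogen atoms is the largest member's size.

The reactant, `C[C:2](C)([NH2:8])[C@H:3](N)[CH:6]=O`, is a single open-chain aldehyde that carries two amino groups. C6 is the aldehyde carbon: it bears the oxygen and one hydrogen and is bonded to C3. C3 is a stereocentre, with one hydrogen, one of the amino groups and C2 as its other neighbours. C2 has no hydrogen; it bears two methyl groups and the other amino group, whose nitrogen is N8. N8 and C6 stand at the two ends of the sequence N8, C2, C3, C6, and in the reactant N8 is bonded to neither C3 nor C6. At the saddle point these reacting atoms form a ring of four atoms. The step ends in two molecules. One is formamide, `O=[CH:6][NH2:8]`, in which C6 now bears N8, the oxygen and one hydrogen. The other is the enamine `C[C:2](C)=[CH:3]N`: C2-C3 rises to a double bond, with the two methyl groups on C2 and a hydrogen and an amino group on C3.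

Gas phase, electronic energies, barriers from the minimum at the reactant end of the path; the geometries come from B3LYP-D3(BJ)/def2-SVP. This step's barrier is 49.3 kcal/mol at B3LYP/def2-SVP and 49.5 kcal/mol at B3LYP-D3(BJ)/def2-SVP: it moves by +0.2 kcal/mol. In its class, 419 steps computed alike, the same change comes to -0.5 kcal/mol in the median and to between -1.5 kcal/mol and +0.1 kcal/mol in eight of ten: this step lies over the upper end of that span. In the median the class hardly moves, by -0.5 kcal/mol: what matters is the allowance; for a next step computed alike expect the barrier at B3LYP-D3(BJ)/def2-SVP within 1.0 kcal/mol of its barrier at B3LYP/def2-SVP plus the class's median: of the steps counted, eight of ten or more bear that out. This step's own barriers, 49.3 kcal/mol at B3LYP/def2-SVP and 49.5 kcal/mol at B3LYP-D3(BJ)/def2-SVP, differ by 0.2 kcal/mol; once the median is added the distance is 0.7 kcal/mol (the sum: 48.8 kcal/mol): within the allowance; here the barrier at B3LYP/def2-SVP taken as it is lies nearer than the sum; the allowance is the greater distance from the median to an end of the span, so a step past the end nearer the median may still lie within it. This step is one of the 419 steps counted.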